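What actually happens, bond by bond, when this azimine meets this alkyne?

Let us take it slowly and begin at the reactant end of the path, with the two molecules exactly as they are drawn: `C/[N:6]=[N+:7](\C)[N-:4]C(=O)C(F)F.CC(=O)[C:1]#[CH:5]>>CC(=O)[C:1]1=[CH:5][N:6](C)[N:7](C)[N:4]1C(=O)C(F)F`. Read the left side atom by atom. The first molecule holds a chain of three nitrogens. N6 carries a methyl group and is joined by a double bond to N7. N7 carries the second methyl group and a formal positive charge. N4, at the other end of the chain, carries a formal negative charge and the difluoroacetyl group. In the second molecule, C1 and C5 are joined by a triple bond, C1 carries the acetyl group and C5 carries a hydrogen.

The step drawn here, read from left to right, is a 1,3-dipolar cycloaddition of an azimine to an alkyne.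

Now read the right side. Two new bonds stand there, N6-C5 and N4-C1, and they join the ends of the nitrogen chain to the two alkyne carbons. The ring drawn on the right has five members: C1, C5, N6, N7 and N4. N6-N7 drops to a single bond. C5-C1 is drawn there as a double bond. The formal charges of the left side are gone from the drawing.

That gives us three things to ask. How high is the barrier, and where along the path does the transition state lie? Do N6-C5 and N4-C1 change together, or one after the other? And how much energy separates the two ends of the path?

We need two conventions for the numbers. What follows is electronic energy at B3LYP-D3(BJ)/def2-SVP in the gas phase wherever nothing else is named, with each barrier counted from the complex of the two partners. By bond order is meant the Wiberg bond order in the IAO basis, by charge the IAO charge.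

Keep your eye on the two gaps that have to close, N6 to C5 and N4 to C1. 2% into the stretch of the path in which the bonds change, the electronic energy at B3LYP-D3(BJ)/def2-SVP in the gas phase stands at 6.7 kcal/mol above the complex of the two partners; N6-C5 is 2.45 Å long (bond order 0.09), N4-C1 is 2.70 Å long (0.05).

Now go to the top of the climb. Judged by how far the bond changes have come, the transition state is early, and the transition state comes at 35% of the stretch of the path in which the bonds change. What does it cost to get there? The calculation places at that point a barrier of 13.4 kcal/mol in electronic energy above the complex of the two partners at B3LYP-D3(BJ)/def2-SVP in the gas phase. Beside it stands a barrier of 17.2 kcal/mol in electronic energy above the complex of the two partners at ωB97M-V/def2-TZVP//B3LYP-D3(BJ)/def2-SVP in the gas phase. Is there a stop along the way? The path runs in one stage.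

Now look at each new bond on its own. N6-C5 is half changed at 43% of the stretch of the path in which the bonds change. N4-C1 is half changed at 61% of that stretch.

Then look at the atoms once more, at a point past the transition state, with the same two gaps in view. 49% into the stretch of the path in which the bonds change, the electronic energy at B3LYP-D3(BJ)/def2-SVP in the gas phase stands at 9.8 kcal/mol above the complex of the two partners; N6-C5 is 1.73 Å long (bond order 0.70), N4-C1 is 2.25 Å long (0.35). At 49% of that stretch the path is not yet at its end: the energy there lies 68.0 kcal/mol above the minimum at the product end of the path. The step has a reaction energy in electronic energy between the minima at the two ends of the path at B3LYP-D3(BJ)/def2-SVP in the gas phase that comes to -58.2 kcal/mol.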